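`C[C@@H:9]([O:4][CH:7]=[CH2:1])[CH:6]=[CH2:8]`

A: Start with the ring of atoms in which the bonds change. Going round, it runs C1, C7, O4, C9, C6, C8. The reactant is `C=CO[C@H](C)C=C`, with labels `C[C@@H:9]([O:4][CH:7]=[CH2:1])[CH:6]=[CH2:8]`.
B: Five of those six links are already bonds in the reactant. Which link is missing?
A: C1-C8, the new bond that forms between the two methylene ends. Across the ring, O4-C9 breaks.
B: And the remaining four?
A: C7-O4 rises to a double bond, and C9-C6 rises to a double bond. C1-C7 drops to a single bond, and C6-C8 drops to a single bond. The product is the aldehyde `C/C=C\CCC=O`.
B: What shape does the saddle point take?
A: There the reacting atoms form a ring of six atoms, a chair. The saddle point and the minima on both sides were optimised at B3LYP-D3(BJ)/def2-SVP; every other level is a single point on those geometries.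
B: Then my questions are these. How high is the barrier at the geometry's own level? What does the other functional give with the same basis set, and what with the second basis set?
A: The convention comes before any energy: barriers are counted from the reactant at its lowest located minimum; unless something else is named they are given in electronic energy, in the gas phase, at B3LYP-D3(BJ)/def2-SVP.
B: Good. The geometry's own level, please.
A: The calculation gives a 27.4 kcal/mol barrier in electronic energy above the reactant at its lowest located minimum at B3LYP-D3(BJ)/def2-SVP in the gas phase.
B: Now the other functional, same basis set.
A: For that the calculation gives a 34.3 kcal/mol barrier in electronic energy above the reactant at its lowest located minimum at ωB97X-D/def2-SVP//B3LYP-D3(BJ)/def2-SVP in the gas phase.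
B: And with the second basis set?
A: It gives a 33.1 kcal/mol barrier in electronic energy above the reactant at its lowest located minimum at ωB97X-D/def2-TZVP//B3LYP-D3(BJ)/def2-SVP in the gas phase.
B: What about the energy of the reaction itself, in the same order of levels?
A: The calculation gives a reaction energy of -16.8 kcal/mol in electronic energy between the separate, relaxed molecules of the two sides at B3LYP-D3(BJ)/def2-SVP in the gas phase.
B: Next.
A: Then comes a reaction energy of -18.4 kcal/mol in electronic energy between the separate, relaxed molecules of the two sides at ωB97X-D/def2-SVP//B3LYP-D3(BJ)/def2-SVP in the gas phase.
B: And the third?
A: The calculation gives a reaction energy of -17.8 kcal/mol in electronic energy between the separate, relaxed molecules of the two sides at ωB97X-D/def2-TZVP//B3LYP-D3(BJ)/def2-SVP in the gas phase.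
B: Back to the barrier. How does it move against the geometry's own level?
A: By the calculation, going from B3LYP-D3(BJ)/def2-SVP to ωB97X-D/def2-SVP//B3LYP-D3(BJ)/def2-SVP, in electronic energy in the gas phase, raises the barrier, counted from the reactant at its lowest located minimum, by 6.9 kcal/mol.
B: And for the second basis set?
A: By the calculation, going from B3LYP-D3(BJ)/def2-SVP to ωB97X-D/def2-TZVP//B3LYP-D3(BJ)/def2-SVP, in electronic energy in the gas phase, raises the barrier, counted from the reactant at its lowest located minimum, by 5.7 kcal/mol.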